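On the left of `N#Cc1c(N)nc(-c2ccccn2)nc1[S@:2]([CH2:5][CH:8]=[CH2:4])=[O:1]>>c1(nc(c(C#N)c([S:2][O:1][CH2:4][CH:8]=[CH2:5])n1)N)-c1ccccn1`, sulfur S2 bears oxygen O1, a pyrimidine ring and an allyl chain joined through its methylene carbon C5. The chain runs from C5 over C8 to the terminal carbon C4, and the double bond is drawn between C8 and C4. On the ring, a cyano group stands next to the carbon that bears sulfur, an amino group stands beyond it, and a pyridyl group sits between the two ring nitrogens. C4-O1 forms and C5-S2 breaks. In the product O1 sits between S2 and C4; S2-O1 becomes a single bond, C8-C5 becomes a double bond and C4-C8 becomes single.

The drawing shows a [2,3]-sigmatropic shift of an allyl sulfoxide.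

From these structures the forecaster reasoned that cyclic orbital overlap should keep the barrier low compared with a homolytic cleavage. It also reasoned that the electron-poor ring should stabilise the sulfur as it gains lone-pair character, and that this should lower the barrier slightly. The forecaster reasoned that sulfur bonds run long, so it expected C5-S2 to be stretched well beyond its normal length and substantially broken. The forecaster judged the transition state to be somewhat late, and it expected C4-O1 to be drawn in, though far from its final length.

Now the three pictures. The optimised reactant has C5-S2 of length 1.84 Å at the start of the path. The saddle point shows C4-O1 at 2.05 Å and C5-S2 at 2.39 Å in the transition state. The product has C4-O1 of length 1.45 Å at the product end. On the carbon-oxygen bond, the blind guess of 2.10 Å for C4-O1 at the saddle point proved 0.05 Å too long. The guess of 2.40 Å for C5-S2 ended up 0.01 Å too long.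

How far have the bonds changed at the transition state? Bond orders are Wiberg values, by GFN2-xTB. The two bonds drawn as changing show a C4-O1 bond order of 0.31 at the transition state and a C5-S2 bond order of 0.37. Within the allyl chain the computation finds a C8-C5 bond order of 1.47 and a C4-C8 bond order of 1.47. The link between sulfur and oxygen shows an S2-O1 bond order of 1.63.

How high is the climb? The neural network potential OrbMol v2 supplied energies and coordinates. Throughout, gas-phase electronic energy is meant, counted from the minimum on the reactant side, except where stated. The climb comes out as a barrier of 21.8 kcal/mol. The blind forecast of 19.0 kcal/mol for the barrier was 2.8 kcal/mol too low. The step finishes with a reaction energy that comes to -4.0 kcal/mol between the path's two minima. The path was followed from a single starting conformer. The potential approximates ωB97M-V in def2-TZVPD. The energy of the saddle point was lowered by three tenths of a kcal/mol, a shift fitted to DFT on like steps. The sign of the gas-phase reaction energy is no guide to solution, where an allylic sulfoxide is as a rule favoured over its sulfenate, though less so with an electron-poor ring on sulfur.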